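How high is the barrier for `COC(=O)[CH:9](C(=O)OC)[CH2:1][O:7][CH:6]=[O:3]>>COC(=O)[C:9](C(=O)OC)=[CH2:1].[O:7]=[CH:6][OH:3]`, and what does its transition state look like?

Seeing the structures, the forecaster thought that the carbonyl oxygen O3 should reach back for H9 on C9, with C1-O7 breaking in the same motion.

Let us read the drawing slowly. C9 carries two ester groups and H9. C1 is the methylene joined to C9, and O7 links C1 to the formyl carbon C6, which bears O3. So H9-O3 forms, H9-C9 and C1-O7 break, C9-C1 rises to a double bond, O7-C6 rises to a double bond and C6-O3 drops to a single bond. The atoms H9, C9, C1, O7, C6 and O3 form a ring of six at the transition state.

The step drawn here, read from left to right, is an ester pyrolysis (syn elimination of an acid from a carboxylic or carbonic ester).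

How would a barrier be estimated from the drawing alone? The forecaster reasoned that nothing would be charged in this step and that moving a hydrogen onto a weakly basic carbonyl oxygen should be costly. It argued that the two ester groups on C9 would make H9 acidic and would spread the developing negative character over both carbonyls. The product alkene should be conjugated with both ester groups, and the forecaster judged that this should give a better driving force. It concluded that these features should bring the barrier below that of a plain alkyl ester.

The forecaster expected H9-C9 to be clearly stretched at the transition state, since H9 would be acidic. It expected C1-O7 to be only moderately lengthened, since the electron sink at C9 would make full departure of O7 unnecessary. The forecaster pictured each bond as partly made or partly broken, and it concluded that the transition state should sit centrally between reactant and products.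

Now we can turn to the calculation, starting with the energy. Here the level is ωB97M-V/def2-TZVP//B3LYP-D3(BJ)/def2-SVP in the gas phase, energies are told in electronic energy and a barrier is measured from the reactant at its lowest located minimum, save where something else is named. Between the two sides of the drawing the calculation places a reaction energy of 18.1 kcal/mol in electronic energy between the separate, relaxed molecules of the two sides at ωB97M-V/def2-TZVP//B3LYP-D3(BJ)/def2-SVP in the gas phase. For the climb itself, the barrier in electronic energy above the reactant at its lowest located minimum in the gas phase, always with the saddle point and the minima on both sides as optimised at B3LYP-D3(BJ)/def2-SVP, comes to 37.3 kcal/mol at B3LYP-D3(BJ)/def2-SVP, 41.5 kcal/mol at M06-2X/6-311+G(d,p), 41.1 kcal/mol at M06-2X/def2-TZVP, 36.5 kcal/mol at PBE0-D3(BJ)/def2-TZVP and 40.4 kcal/mol at ωB97M-V/def2-TZVP. The blind forecast of 41.0 kcal/mol for the barrier in electronic energy above the reactant at its lowest located minimum at ωB97M-V/def2-TZVP//B3LYP-D3(BJ)/def2-SVP in the gas phase lies 0.6 kcal/mol over the calculated value and counts as a hit.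

That leaves the geometry of the saddle point. Take the bond to the migrating hydrogen. The optimised structures have H9-C9 at 1.10 Å at the reactant end of the path and H9-C9 at 1.60 Å at the transition state. The forecast of 1.40 Å for H9-C9 is 0.20 Å shorter than the calculated value.

On the oxygen side of the ring, the path carries C1-O7 at 1.44 Å at the reactant end of the path and then C1-O7 at 1.68 Å at the transition state. The forecast of 1.95 Å for C1-O7 is 0.27 Å longer than the calculated value.

The hydrogen's new partner appears with H9-O3 at 1.08 Å, and the path closes with H9-O3 at 0.99 Å at the product end of the path. The optimised saddle point also has an angle H9-C9-C1-O7 of 1° at the transition state.

One measure remains. The charges are IAO charges and the bond orders are of Wiberg's kind, in the IAO basis, at B3LYP-D3(BJ)/def2-SVP. How far has each bond come? The three bonds that form or break show a bond order of 0.58 for H9-O3 at the transition state, a bond order of 0.22 for H9-C9 and a bond order of 0.60 for C1-O7. Elsewhere in the ring, the structure has a bond order of 1.18 for C9-C1, a bond order of 1.49 for O7-C6 and a bond order of 1.41 for C6-O3. H9-O3 has covered 77% of the way to its product bond order, and H9-C9 has covered 75% of the way to its product bond order. C1-O7 has covered 35% of the way to its product bond order. At the transition state, H9-C9 is further along than C1-O7. Along the path H9-C9 and H9-O3 change together, and along the path the bonds change in one stage. On average the three forming and breaking bonds stand at 62% of their change in bond order at the transition state. The blind forecast that the transition state would be central does not hold: this is a late transition state.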